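`Cl[C:3]1=[CH:7][CH:5]=[CH:4]C1.FC(F)(F)[CH:9]=[O:6]>>FC(F)(F)[C@H:9]1[C@@H:4]2C[C@@:3](Cl)([CH:7]=[CH:5]2)[O:6]1`

`C[C:3]1=[CH:7][CH:5]=[CH:4]C1.FC(F)(F)[CH:9]=[O:6]>>C[C@:3]12C[C@H:4]([CH:5]=[CH:7]1)[C@H:9](C(F)(F)F)[O:6]2`

The two reactions drawn here belong to one class: read from left to right, each is a hetero-Diels-Alder reaction of a diene with a heterodienophile.

The single change between the two structures is the group on C3: a chlorine atom in the chloro member, a methyl group in the methyl member. The rest of the two drawings is identical. In each member the diene is a substituted cyclopentadiene: C3 and C7 are double-bonded, as are C4 and C5, a single bond joins C5 and C7, and a methylene carbon closes the five-membered ring between C3 and C4. The partner is trifluoroacetaldehyde, whose carbonyl carbon C9 bears a trifluoromethyl group and is double-bonded to O6. Two bonds form in each reaction, C4-C9 and C3-O6. C9-O6 drops to a single bond, C4-C5 drops to a single bond, C7-C3 drops to a single bond, and C5-C7 rises to a double bond. The changed group stands directly on a reacting atom: C3 is a diene end and takes the new bond to O6. Each product is a bicyclic ether, with a six-membered ring of C3, C7, C5, C4, C9 and O6 spanned by the methylene bridge between C3 and C4.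

Electronic energy and the level B3LYP-D3(BJ)/def2-SVP apply to every barrier here; no lower barrier is named where the two lie within 1.0 kcal/mol; both members' barriers are counted from the separated molecules; the energies in both media rest on the geometries optimised in the gas phase. The barriers in the gas phase are 6.1 kcal/mol for the chloro member and 2.8 kcal/mol for the methyl member, a gap of 3.3 kcal/mol with the methyl member as the lower. In a conductor-like polarizable continuum model of toluene the barrier is 5.5 kcal/mol for the chloro member and 2.3 kcal/mol for the methyl member; between the two lies a gap of 3.2 kcal/mol, the methyl member being the lower. With the change of medium the chloro member's barrier moves by -0.6 kcal/mol and the methyl member's by -0.5 kcal/mol; the gap between the two, counted as the methyl member's barrier less the chloro member's, changes from -3.3 kcal/mol to -3.2 kcal/mol, by 0.1 kcal/mol. For the 507 pairs counted in this class, which 515 reactions make up, by size, the median move is 0.5 kcal/mol for a barrier and 0.3 kcal/mol for a gap, and eight gaps of ten move by 0.7 kcal/mol or less; where the gap is called in the gas phase, in 355 pairs, the order holds in the conductor-like model of toluene in 337, turns in none and is too close to call in 18; this pair is one of those counted. For a further pair of this class, what the gap is in the gas phase serves as the estimate in the conductor-like model of toluene, and eight of ten stay within 0.7 kcal/mol of that; the barriers themselves move somewhat further: 0.5 kcal/mol in the median against 0.3 kcal/mol, less than twice as far; none of these numbers says how accurate the continuum model is. This pair's gap moves by 0.1 kcal/mol, within the allowance of 0.7 kcal/mol; and the order stands: the lower barrier is the methyl member's in the gas phase and in the conductor-like model of toluene.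

How often such an estimate holds was counted on some computed cases of the class; for further cases it may hold less often.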